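The forecaster thought first of two events packed into one motion. As drawn, the starting material `[H]/N=C(\C)C/C(=N\[H])C(N)=O` carries a primary amide at one end and a methyl imine at the other, with a methylene group and a second imine carbon between them. In the labelled reaction `[H]/N=[C:8](/C/C(=N\[H])[C:6](N)=[O:1])[CH3:5]>>[H]/N=[C:8]1/C/C(=N\[H])[C:6](N)([CH3:5])[O:1]1` the amide oxygen O1 becomes attached to the imine carbon C8, so a five-membered ring closes in the product `[H]/N=[C:8]1/C/C(=N\[H])[C:6]([CH3:5])(N)[O:1]1`. The methyl carbon C5 gives up its place on C8 and ends on the former carbonyl carbon C6. The bonds to watch are C8-O1 and C5-C6, which form, and C5-C8, which breaks.

The forecaster reasoned that a saturated methyl group has nothing to offer a bridging arrangement, neither a lone pair nor a pi system. It reasoned that alkyl groups migrate well only between adjacent atoms with a strong cationic pull at the receiving end. To the forecaster, C6 showed no such demand for an incoming methyl, and the departure from C8 was expected to bring no relief either. The forecaster pictured a methyl group spanning two carbons that stand well apart as a poor three-centre arrangement, so it expected a very high barrier. For the geometry, the forecaster pictured the methyl group roughly midway between C6 and C8, with weak bonding stretching the contact to C6 beyond an ordinary stretched carbon-carbon bond. The oxygen was thought to be nucleophilic enough that ring closure would drive the process, so the new carbon-oxygen contact was expected somewhere between a nonbonded distance and a finished single bond. With three bonds changing and each judged to be about midway, the forecaster concluded that the transition state would be central.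

Now to the optimised saddle point, where the reacting atoms C5, C6, O1 and C8 form a ring of four atoms. For the methyl group and its destination, the geometry has a C5-C6 distance of 2.53 Å at the transition state, against a C5-C6 distance of 1.53 Å at the product end of the path. The blind forecast of 2.15 Å for C5-C6 at the transition state came out 0.38 Å too short. The ring-closing contact shows a C8-O1 distance of 1.65 Å, and it ends as a C8-O1 distance of 1.36 Å at the product end of the path. On this oxygen contact, the blind forecast of 1.80 Å for C8-O1 at the transition state came out 0.15 Å too long, which counts as a hit. The bond that the methyl group is leaving appears as a C5-C8 distance of 2.21 Å, having started from a C5-C8 distance of 1.51 Å at the reactant end of the path.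

How far has each bond come in terms of bonding? A word on terms: by bond order is meant the Wiberg bond order in the IAO basis, by charge the IAO charge, at B3LYP-D3(BJ)/def2-SVP. By that count, C5-C6 has covered 12% of the way to its product bond order at the transition state, and C8-O1 has covered 56% of the way to its product bond order. For the departing bond, C5-C8 has covered 67% of the way to its product bond order. The forecaster had judged each bond to be about midway, but C5-C6 has come less far than that. At the transition state, C5-C6 is less advanced than C5-C8, and along the path C8-O1 changes before C5-C6. The carbonyl bond is found as C6-O1 with a bond order of 1.28 at the transition state. The methyl carbon carries a charge of -0.42 e on C5 at the reactant end of the path and a charge of -0.62 e on C5 at the transition state. Over the whole set, the three forming and breaking bonds have made 45% of their change in bond order on average. As to where the saddle point lies on the path, the blind forecast that the transition state would be central holds: this is a central transition state.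

That leaves the cost of the step. On conventions, unless something else is named, an energy here is an electronic energy at ωB97M-V/def2-TZVP on geometries from B3LYP-D3(BJ)/def2-SVP in the gas phase, and a barrier is counted from the minimum at the reactant end of the path. The product side of the path comes with a reaction energy of 5.1 kcal/mol in electronic energy between the minima at the two ends of the path at ωB97M-V/def2-TZVP//B3LYP-D3(BJ)/def2-SVP in the gas phase. The climb to the four-membered saddle point comes out as a barrier of 87.9 kcal/mol in electronic energy above the minimum at the reactant end of the path at ωB97M-V/def2-TZVP//B3LYP-D3(BJ)/def2-SVP in the gas phase. Regarding that height, the blind forecast of 68.0 kcal/mol for the barrier in electronic energy above the minimum at the reactant end of the path at ωB97M-V/def2-TZVP//B3LYP-D3(BJ)/def2-SVP in the gas phase came out 19.9 kcal/mol too low.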